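The forecaster thought first of the two unlike ends of the diazo unit in `C[CH:6]=[N+:1]=[N-:7].COC(=O)C[C:5]#[CH:8]>>COC(=O)C[C:5]1=[CH:8][N:7]=[N:1][C@@H:6]1C`. As drawn, from left to right, this step is a 1,3-dipolar cycloaddition of a diazo compound to an alkyne. Partner A is `C[CH:6]=[N+:1]=[N-:7]`, which bears N1, C6 and N7, and partner B is `[CH:8]#[C:5]CC(=O)OC`, which bears C5 and C8. The drawn product has a five-membered ring, and the two new bonds that close it are C6-C5 and N7-C8. In that ring C6 carries the methyl group, C5 carries the side chain with the ester group, and C8 carries one hydrogen.

The forecaster reasoned that C6 would be the nucleophilic end of partner A. It thought that N7 would be the electrophilic end. The triple bond of partner B should be almost unpolarized, the forecaster argued. The forecaster concluded that the carbon-carbon bond should be the shorter of the two forming bonds at the transition state. It expected N7-C8 to stay longer, with an imbalance of moderate size. The forecaster expected a normal barrier for an alkyne with no strong activation, counted from the complex of the two partners. It pictured both bonds as still long and the alkyne as hardly bent, and it concluded that the transition state would be early.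

What has to be known before any distance means anything? Whether a single saddle point joins the two ends of the path. The path runs in one stage, and the saddle point on it has a single imaginary frequency of 454i cm-1.

How far apart do the reacting atoms stand there? The optimised structure has C6-C5 at 2.29 Å at the transition state. The forecast of 2.22 Å for C6-C5 turned out 0.07 Å too short, which counts as a hit. And the other forming bond? The same structure has N7-C8 at 2.31 Å. The forecast of 2.52 Å for N7-C8 turned out 0.21 Å too long.

What distances do these bonds have to reach? The closed ring has C6-C5 at 1.50 Å at the product end of the path and N7-C8 at 1.42 Å. How is the motion across the saddle point shared out? Of the stretching of the two forming bonds in the imaginary mode, C6-C5 makes up 63%; of the stretching of the two forming bonds in the imaginary mode, N7-C8 makes up 37%.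

A distance alone leaves open how much bonding exists. Bond orders are Wiberg bond orders in the IAO basis and charges are IAO charges, at B3LYP-D3(BJ)/def2-SVP. The bonds being made show C6-C5 with a bond order of 0.29 at the transition state and N7-C8 with a bond order of 0.26. Among the bonds of the two partners, the saddle point has C6-N1 with a bond order of 1.31, C5-C8 with a bond order of 2.57 and N1-N7 with a bond order of 2.28.

What share of the whole change is that? C6-C5 has covered 28% of the way to its product bond order, and N7-C8 has covered 23% of the way to its product bond order. On average the two forming bonds stand at 26% of their change in bond order. The blind forecast that the transition state would be early holds: the transition state is early.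

Has charge moved between the partners by this point? Partner A has given up 0.12 e of charge at the transition state, and partner B has taken up 0.12 e of charge at the transition state.

Only now does energy come into the questioning. Unless something else is named, an energy here is an electronic energy at ωB97M-V/def2-TZVP on geometries from B3LYP-D3(BJ)/def2-SVP in the gas phase and a barrier is counted from the complex of the two partners. Which pair of frontier orbitals stands closer? The gap from the HOMO of partner A to the LUMO of partner B at B3LYP-D3(BJ)/def2-SVP, 5.7 eV, is smaller than the gap from the HOMO of partner B to the LUMO of partner A at B3LYP-D3(BJ)/def2-SVP, 6.1 eV.

What does it cost to bring each partner into its shape at the saddle point? The electronic distortion energy of partner A at B3LYP-D3(BJ)/def2-SVP in the gas phase, 15.5 kcal/mol, is larger than that of partner B, 11.6 kcal/mol. And what do the partners get back from each other? The calculation sets against those costs an electronic interaction energy of -17.7 kcal/mol between the two distorted partners at the transition state at B3LYP-D3(BJ)/def2-SVP in the gas phase. The 15.5 kcal/mol of electronic energy to distort partner A, the 11.6 kcal/mol of electronic energy to distort partner B and the electronic interaction energy of -17.7 kcal/mol between them add up to the barrier of 9.4 kcal/mol in electronic energy above the separated molecules at B3LYP-D3(BJ)/def2-SVP in the gas phase.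

What does the whole path release? Across it comes a reaction energy of -56.1 kcal/mol in electronic energy between the minima at the two ends of the path at ωB97M-V/def2-TZVP//B3LYP-D3(BJ)/def2-SVP in the gas phase.

One height remains to be asked for. The calculation settles on a 17.9 kcal/mol barrier in electronic energy above the complex of the two partners at ωB97M-V/def2-TZVP//B3LYP-D3(BJ)/def2-SVP in the gas phase. The blind forecast of 17.5 kcal/mol for the barrier in electronic energy above the complex of the two partners at ωB97M-V/def2-TZVP//B3LYP-D3(BJ)/def2-SVP in the gas phase turned out 0.4 kcal/mol too low, which counts as a hit.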